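Start with what you can read off the drawing: `c1cc([CH2:9][CH2:2][O:1][CH:7]=[O:6])ccn1>>[OH:6][CH:7]=[O:1].c1cc([CH:9]=[CH2:2])ccn1`. Look at the two carbons of the side chain. C9 carries the pyridine ring and H9. Its neighbour C2 carries O1, and O1 belongs to the ester group, where C7 is double-bonded to O6. What has to happen? Two bonds break, H9-C9 and C2-O1, and one bond forms, H9-O6. C9-C2 rises to a double bond, O1-C7 rises to a double bond, and C7-O6 drops to a single bond. At the transition state the reacting atoms form a ring of six atoms. The step drawn here, read from left to right, is an ester pyrolysis (syn elimination of an acid from a carboxylic or carbonic ester).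

So what is open? How high is the saddle point on this way? And when you quote "the barrier", which number do you mean? Let us settle the terms of the count. What follows is electronic energy at ωB97M-V/def2-TZVP on geometries from B3LYP-D3(BJ)/def2-SVP in the gas phase wherever nothing else is named, with each barrier counted from the reactant at its lowest located minimum.

On those terms the saddle point stands at a 49.3 kcal/mol barrier in electronic energy above the reactant at its lowest located minimum at ωB97M-V/def2-TZVP//B3LYP-D3(BJ)/def2-SVP in the gas phase. Now go through the kinds of energy, one at a time. Include zero-point energy and you have a 44.6 kcal/mol barrier in electronic energy with zero-point energy above the reactant at its lowest located minimum at ωB97M-V/def2-TZVP//B3LYP-D3(BJ)/def2-SVP in the gas phase. Move on to enthalpy and you find a 44.6 kcal/mol barrier in enthalpy above the reactant at its lowest located minimum at ωB97M-V/def2-TZVP//B3LYP-D3(BJ)/def2-SVP in the gas phase. Free energy comes next, and the calculation puts it at a 45.3 kcal/mol barrier in free energy (harmonic, 1 atm) above the reactant at its lowest located minimum at ωB97M-V/def2-TZVP//B3LYP-D3(BJ)/def2-SVP in the gas phase.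

What about the soft vibrations? The treatment of low modes after Grimme gives each vibration an entropy between that of a harmonic oscillator and that of a free rotor, closer to the rotor the softer the vibration, while zero-point energy and enthalpy stay harmonic. With it you arrive at a 44.8 kcal/mol barrier in free energy (low modes after Grimme, 1 atm) above the reactant at its lowest located minimum at ωB97M-V/def2-TZVP//B3LYP-D3(BJ)/def2-SVP in the gas phase. Read as a shift, going from electronic energy to free energy (low modes after Grimme, 1 atm) at B3LYP-D3(BJ)/def2-SVP in the gas phase lowers the barrier, counted from the reactant at its lowest located minimum, by 4.5 kcal/mol.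

And the standard state? Swap it in the harmonic count and you have a 45.3 kcal/mol barrier in free energy (harmonic, 1 M) above the reactant at its lowest located minimum at ωB97M-V/def2-TZVP//B3LYP-D3(BJ)/def2-SVP in the gas phase. Swap it in the Grimme count and you have a 44.8 kcal/mol barrier in free energy (low modes after Grimme, 1 M) above the reactant at its lowest located minimum at ωB97M-V/def2-TZVP//B3LYP-D3(BJ)/def2-SVP in the gas phase.

Now, where does the count begin? Every barrier so far uses the zero you fixed at the outset. The path has a starting point of its own, and from it you count a 48.4 kcal/mol barrier in electronic energy above the minimum at the reactant end of the path at ωB97M-V/def2-TZVP//B3LYP-D3(BJ)/def2-SVP in the gas phase.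

Where does the step lead? It ends at `O=CO` and `C=Cc1ccncc1`. The step has a reaction energy in electronic energy between the minima at the two ends of the path at ωB97M-V/def2-TZVP//B3LYP-D3(BJ)/def2-SVP in the gas phase that comes to 9.6 kcal/mol. The calculation also gives a reaction energy in electronic energy between the minima at the two ends of the path at B3LYP-D3(BJ)/def2-SVP in the gas phase that comes to 8.8 kcal/mol.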